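`C[C:2]1=[C:5](F)[CH2:1][C:7](=O)[O:9][CH2:3]1>>C[C:2]([C:5](F)=[CH2:1])=[CH2:3].O=[C:7]=[O:9]`

`CCOC(=O)[C:5]1=[C:2](C)[CH2:3][O:9][C:7](=O)[CH2:1]1>>CCOC(=O)[C:5]([C:2](C)=[CH2:3])=[CH2:1].O=[C:7]=[O:9]`

One class holds both reactions shown: taken from left to right as drawn, either one is a retro-hetero-Diels-Alder loss of carbon dioxide from a 3,6-dihydro-2-pyranone to a diene.

Same in both members: one molecule on the left-hand side, a six-membered ring of five carbons and one oxygen with a carbonyl group on the ring; two molecules on the right-hand side, an open-chain diene and carbon dioxide. Going round the ring: C2, C5, C1, C7, O9, C3, back to C2. C2 carries a methyl group, C7 the carbonyl oxygen, and C2 and C5 share the ring's double bond.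

Two bonds break, C1-C7 and C3-O9, and that opens the ring. C1-C5 rises to a double bond, C2-C3 rises to a double bond, O9-C7 rises to a double bond, and C5-C2 drops to a single bond. C7 and O9 stand in the carbon dioxide on the right; C1, C5, C2 and C3 make up the diene's four-carbon chain.

The one changed group sits on C5: a fluorine atom in the fluoro member, an ethoxycarbonyl group, bound through its carbonyl carbon, in the ethoxycarbonyl member. On the left C5 is a ring carbon of the double bond; on the right it is an inner carbon of the diene. Either way the group sits on an atom whose bonds change, C1-C5 and C5-C2. C1, an end of the broken C1-C7, is next to C5; C3, an end of the broken C3-O9, is two bonds from it.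

At neither level is a structure relaxed again: reactants and products stand as optimised at B3LYP-D3(BJ)/def2-SVP; one definition serves both members: right-hand side less left-hand side, taken between the separate, relaxed molecules of the two sides; what is compared throughout is the electronic reaction energy in the gas phase; lower means more negative or less positive, and a lower member is named only where the two differ by more than 1.0 kcal/mol.

For the reaction energy at B3LYP-D3(BJ)/def2-SVP the calculation returns 1.7 kcal/mol for the fluoro member and 6.9 kcal/mol for the ethoxycarbonyl member: the fluoro member is lower in reaction energy by 5.2 kcal/mol.

At ωB97M-V/def2-TZVP the reaction energy of the fluoro member is 0.7 kcal/mol and that of the ethoxycarbonyl member 5.7 kcal/mol; the fluoro member's reaction energy is the lower of the two, by 5.0 kcal/mol.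

The difference, the ethoxycarbonyl member's reaction energy less the fluoro member's, is itself a reaction energy: that of a formal exchange, the ethoxycarbonyl member's reaction run forwards and the fluoro member's run backwards.

Putting ωB97M-V/def2-TZVP in place of B3LYP-D3(BJ)/def2-SVP shifts the fluoro member's reaction energy by -1.0 kcal/mol and the ethoxycarbonyl member's by -1.2 kcal/mol; that takes the difference from +5.2 kcal/mol to +5.0 kcal/mol: a change of 0.2 kcal/mol.

Within the class (387 counted pairs from 306 reactions), the median shift of a reaction energy is 1.3 kcal/mol in size, the median change of a difference 0.4 kcal/mol; eight in ten differences change by 1.2 kcal/mol or less; a lower member can be named at B3LYP-D3(BJ)/def2-SVP in 285 pairs: at ωB97M-V/def2-TZVP the same member is lower in 254, the other in none, and the call is too close in 31; this pair was itself counted.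

On a further pair from this class, the difference at B3LYP-D3(BJ)/def2-SVP is kept as the estimate at ωB97M-V/def2-TZVP, with 1.2 kcal/mol either way covering eight cases out of ten; the lower member stays the lower in 254 of 285 pairs that can be ranked; the 0.4 kcal/mol of a difference compares with 1.3 kcal/mol for a reaction energy on its own: at least double; what is measured is the change of level, not the error of either level.

The rule, applied to this pair, misses by 0.2 kcal/mol, within the 1.2 kcal/mol allowed; and the fluoro member keeps the lower reaction energy from B3LYP-D3(BJ)/def2-SVP to ωB97M-V/def2-TZVP.

How often such an estimate holds was counted on some computed cases of the class; for further cases it may hold less often.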